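The forecaster thought at once of the separated charges in this reaction: `C1N(CCN(C1)C[C@@H](CCOc1c2ccccc2ccc1)[C@]([NH+:8]1CCCC1)(OCC(F)(F)F)[O-:6])c1ccccc1.[nH:1]1[c:3](=[O:10])cccc1>>[N:8]1([C@@]([C@H](CCOc2cccc3c2cccc3)CN2CCN(CC2)c2ccccc2)(OCC(F)(F)F)[OH:6])CCCC1.[c:3]1([n:1]cccc1)[OH:10]`.

The drawing shows a proton relay through 2-pyridone that turns a zwitterionic tetrahedral adduct into the neutral one.

In the substrate one tetrahedral carbon carries four different groups: the trifluoroethoxy oxygen, the formally negative oxygen O6, the positively charged pyrrolidine nitrogen N8, and a carbon that bears a naphthyloxyethyl chain and a phenylpiperazinylmethyl group. N8 sits in a five-membered ring and carries the proton H8. The pyridone is a six-membered ring in which N1 carries H1 and the neighbouring carbon C3 carries the carbonyl oxygen O10. As drawn, two bonds form, O6-H1 and H8-O10, and two break, N8-H8 and N1-H1. O10-C3 becomes single. Each proton therefore changes partners between a nitrogen and an oxygen: H8 goes from N8 to O10, and H1 goes from N1 to O6. In the reactants the pyridone carries H1 on nitrogen. In the products its ring carries H8 on oxygen, N1 is bare, and N8 is a neutral amine nitrogen.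

The forecaster reasoned that charges held apart on one carbon would be poorly stabilised in the gas phase. It expected the alkoxide-like oxygen O6 to pull hard on the acidic pyridone proton. The forecaster assumed that the reactants would hold both protons in short, strong contacts within a preorganised cyclic arrangement. It reasoned that heavy atoms would then need to move only slightly. The forecaster judged that the cost should come mainly from tightening that cycle and from briefly upsetting the balance within the pyridone. For the geometry, the forecaster reasoned that O6 was the more basic site and that H1 should shift toward it. It expected H1 to sit closer to O6 than to N1 in the transition state. The forecaster expected a clearly stretched N1-H1 bond and a fairly short forming O6-H1 bond.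

A neural network potential named OrbMol v2 produced geometries and energies.

The scale is gas-phase electronic energy, from the minimum on the reactant side; at the start of the path the molecules form one complex.

The energy of the step is the natural place to begin. For the reaction as drawn, the computation gives a reaction energy of -0.8 kcal/mol from start to end of the path, the products staying together as one complex. Next comes a 4.3 kcal/mol barrier. The blind forecast of 3.0 kcal/mol for the barrier came out 1.3 kcal/mol too low. The start is one located arrangement of the partners, in one conformer, which need not be the lowest.

The geometry of the proton H8 is the next matter. Around H8, the computed structures have N8-H8 at 1.04 Å at the path's reactant end. The transition state has an N8-H8 length of 1.09 Å in the transition state beside an H8-O10 length of 1.51 Å in the transition structure. The product side has H8-O10 at 1.01 Å at the product end of the path.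

GFN2-xTB provided the bond orders, of Wiberg's kind. The same saddle point carries an N8-H8 bond order of 0.72 in the transition state and an H8-O10 bond order of 0.18. Within the pyridone ring it shows an O10-C3 bond order of 1.38.

Attention now turns to the proton H1. Its two bonds at the saddle point show an N1-H1 bond order of 0.37 and an O6-H1 bond order of 0.49. On the nitrogen side, the reactant side has N1-H1 of length 1.05 Å at the reactant end, and the transition state has N1-H1 of length 1.34 Å at the saddle point. The guess of 1.35 Å for N1-H1 came out 0.01 Å too long. On the oxygen side, the product side has O6-H1 of length 0.99 Å at the product end of the path, and the transition state has an O6-H1 length of 1.16 Å in the transition state. The guess of 1.14 Å for O6-H1 proved 0.02 Å too short. The potential stands in for ωB97M-V in def2-TZVPD. A fit to DFT on steps of this kind lowered the energy of the saddle point by three tenths of a kcal/mol. The electronic energies contain no zero-point energy, and a hydrogen moves in this step.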